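Start with what sits on the reacting atoms in `C/[N:6]=[N+:2](\C)[N-:7]C(=O)C(F)(F)F.C=CC[CH:8]=[CH2:9]>>C=CC[C@@H:8]1[N:6](C)[N:2](C)[N:7](C(=O)C(F)(F)F)[CH2:9]1`. N6 carries a methyl group and is double-bonded to N2, the middle nitrogen, which carries a second methyl group and the formal positive charge. N7, the other neighbour of N2, carries the formal negative charge and a trifluoroacetyl group. On the alkene side, C8 carries an allyl group and C9 is a methylene end. The allyl group holds a second carbon-carbon double bond, and the product as drawn still has it.

The step drawn here, read from left to right, is a 1,3-dipolar cycloaddition of an azimine to an alkene.

Two bonds form, N6-C8 and N7-C9. N6-N2 drops to a single bond, and so does C8-C9. The product as drawn holds a five-membered ring with three nitrogens in a row. The trifluoroacetyl group stays on N7, the methyl groups stay on N6 and N2, and the allyl group stays on C8. This path runs through an endo transition state. The drawing settles which bonds change; the energy along the way is for the calculation.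

For the energies, what follows is electronic energy at B3LYP-D3(BJ)/def2-SVP in the gas phase wherever nothing else is named, with each barrier counted from the complex of the two partners. For the bonds, the bond orders are of Wiberg's kind, in the IAO basis and the charges are IAO charges.

Near the start of the stretch in which the bonds change, how far is N6 from C8, and N7 from C9? 3% into the stretch of the path in which the bonds change, the electronic energy at B3LYP-D3(BJ)/def2-SVP in the gas phase stands at 5.9 kcal/mol above the complex of the two partners; N6-C8 is 2.79 Å long (bond order 0.05), N7-C9 is 2.61 Å long (0.06).

Keep an eye on N2, between N6 and N7, and on the pair C8 and C9. Where along the path does the transition state lie? The transition state lies at 58% of the stretch of the path in which the bonds change. Judged by how far the bond changes have come, the transition state is central. Along the path the bonds change in one stage. How high is that point? In the calculation, the climb to that point comes to a barrier of 16.4 kcal/mol in electronic energy above the complex of the two partners at B3LYP-D3(BJ)/def2-SVP in the gas phase. Beside that figure stands a barrier of 23.1 kcal/mol in electronic energy above the complex of the two partners at ωB97M-V/def2-TZVP//B3LYP-D3(BJ)/def2-SVP in the gas phase.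

Further on, what do N6-C8 and N7-C9 look like? 77% into the stretch of the path in which the bonds change, the electronic energy at B3LYP-D3(BJ)/def2-SVP in the gas phase stands at 9.3 kcal/mol above the complex of the two partners; N6-C8 is 1.89 Å long (bond order 0.70), N7-C9 is 1.82 Å long (0.70). At 77% of that stretch the path is not yet at its end: the energy there lies 33.7 kcal/mol above the minimum at the product end of the path. The computed step closes with a reaction energy in electronic energy between the minima at the two ends of the path at B3LYP-D3(BJ)/def2-SVP in the gas phase that comes to -24.4 kcal/mol.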